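`CCOC(=O)/[CH:5]=[CH:1]/[O:2][CH2:6][C:8]#[CH:4]>>CCOC(=O)[C@H:5]([CH:4]=[C:8]=[CH2:6])[CH:1]=[O:2]`

`C1COC(/[CH:5]=[CH:1]/[O:2][CH2:6][C:8]#[CH:4])O1>>C1COC([C@H:5]([CH:4]=[C:8]=[CH2:6])[CH:1]=[O:2])O1`

One class holds both reactions shown: taken from left to right as drawn, either one is a propargyl Claisen-type [3,3]-sigmatropic rearrangement to an allene.

The ethoxycarbonyl member and the 1,3-dioxolan-2-yl member share one chain of atoms: C5, C1, O2, C6, C8 and C4, in that order. On the left-hand side of each, C5 and C1 are joined by a double bond, O2 links C1 to the methylene carbon C6, and C6 bears C8, which is triple-bonded to the terminal carbon C4. On the right-hand side of each, C1 is an aldehyde carbon and C5 is bonded to C4 of an allene, which ends in C6 as a terminal methylene. The new bond is C5-C4, and O2-C6 breaks. C1-O2 rises to a double bond, as does C6-C8; C5-C1 drops to a single bond, and the triple bond C8-C4 becomes a double bond. The one group changed is the group on C5: an ethoxycarbonyl group, bonded through its carbonyl carbon, in the ethoxycarbonyl member; a 1,3-dioxolan-2-yl group, a ring of five atoms bonded through the carbon between its two oxygens, in the 1,3-dioxolan-2-yl member. On both sides this group stands directly on C5, an atom whose bonds change.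

Reaction energies are ranked with their signs, the more negative being the lower, and not ranked at 1.0 kcal/mol or less apart; one definition serves both members: right-hand side less left-hand side, taken between the reactant and the product, each at its lowest located minimum; structures are not part of the comparison: reactants and products are those optimised at B3LYP-D3(BJ)/def2-SVP for both levels; what is compared throughout is the electronic reaction energy in the gas phase.

For the reaction energy at B3LYP/def2-SVP the calculation returns -14.0 kcal/mol for the ethoxycarbonyl member and -22.7 kcal/mol for the 1,3-dioxolan-2-yl member; the difference comes to 8.7 kcal/mol, and the lower value belongs to the 1,3-dioxolan-2-yl member.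

At B3LYP-D3(BJ)/def2-SVP the ethoxycarbonyl member shows a reaction energy of -15.9 kcal/mol, the 1,3-dioxolan-2-yl member one of -23.9 kcal/mol: the 1,3-dioxolan-2-yl member is lower in reaction energy by 8.0 kcal/mol.

The 1,3-dioxolan-2-yl member's reaction energy less the ethoxycarbonyl member's equals the energy of an exchange on paper, in which the 1,3-dioxolan-2-yl member's reaction runs forwards and the ethoxycarbonyl member's backwards.

The ethoxycarbonyl member's reaction energy shifts by -1.9 kcal/mol between B3LYP/def2-SVP and B3LYP-D3(BJ)/def2-SVP; the 1,3-dioxolan-2-yl member's shifts by -1.2 kcal/mol; the difference between the two changes by 0.7 kcal/mol, from -8.7 kcal/mol to -8.0 kcal/mol.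

For this class the count runs over 79 pairs, which draw on 54 reactions: signs aside, the median is 1.9 kcal/mol for a reaction energy's shift and 0.8 kcal/mol for a difference's change, and 1.5 kcal/mol bounds the change in eight pairs out of ten; 72 pairs can be ranked at B3LYP/def2-SVP, and at B3LYP-D3(BJ)/def2-SVP the ranking is unchanged in 67, reversed in none and lost, as too close, in 5; that count includes this pair.

In the case of one more pair from this class, the difference at B3LYP/def2-SVP serves as the estimate at B3LYP-D3(BJ)/def2-SVP, to within 1.5 kcal/mol eight times out of ten; the lower member stays the lower in 67 of 72 pairs that can be ranked; single reaction energies are shifted at least twice as much, 1.9 kcal/mol against 0.8 kcal/mol in the median; whether either level is right in itself, these counts do not say.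

This pair: a change of 0.7 kcal/mol in the difference, within the 1.5 kcal/mol that covers eight pairs in ten; and the 1,3-dioxolan-2-yl member keeps the lower reaction energy from B3LYP/def2-SVP to B3LYP-D3(BJ)/def2-SVP.

How often such an estimate holds was counted on some computed cases of the class; for further cases it may hold less often.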